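Which bonds change in the step `C/[CH:9]=[CH:4]/[CH2:1][O:7]/[CH:6]=[CH:2]\C1OCCO1>>C[C@@H:9]([CH:4]=[CH2:1])[C@H:2](C1OCCO1)[CH:6]=[O:7]`, and what barrier does it have?

One bond has to be made, C2-C9, and one has to be broken, O7-C1. The step drawn here, read from left to right, is a Claisen-type [3,3]-sigmatropic rearrangement of an allyl vinyl or allyl aryl ether, sulfide or amine.

The reactant is an open-chain ether in which O7 links two unsaturated carbon chains. On one side of O7 stands the methylene carbon C1, bonded to C4. C4 carries a double bond to C9, and C9 bears a methyl group; that methyl group and C1 stand trans across the C4-C9 double bond. On the other side of O7 stands C6, which bears one hydrogen and a double bond to C2. C2 bears one hydrogen and a dioxolane ring, attached through the ring carbon that lies between the two ring oxygens. O7 and that ring stand cis across the C2-C6 double bond. The dioxolane ring has five atoms and is drawn unchanged on both sides of the arrow.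

The two atoms that meet, C2 and C9, each carry a substituent: the dioxolane ring on C2, the methyl group on C9. C1 bears two hydrogens.

C6-O7 rises to a double bond and C1-C4 rises to a double bond, while C2-C6 drops to a single bond and C4-C9 drops to a single bond. At the saddle point the reacting atoms C2, C9, C4, C1, O7 and C6 form a ring of six atoms, a chair.

New in the product are the aldehyde group at C6, the terminal double bond between C4 and C1, and the C2-C9 bond, which joins two stereocentres: C2 now bears C6, the dioxolane ring and one hydrogen, and C9 bears C4, the methyl group and one hydrogen.

Geometries from B3LYP-D3(BJ)/def2-SVP; on them electronic energies in the gas phase, barriers from the reactant at its lowest located minimum. The barrier of this step: 31.4 kcal/mol at M06-2X/def2-TZVP; 30.6 kcal/mol at ωB97M-V/def2-TZVP; the move, -0.8 kcal/mol. In its class, 2,091 steps computed alike, the same change comes to -1.1 kcal/mol in the median and to between -1.6 kcal/mol and -0.2 kcal/mol in eight of ten: this step lies inside that span. A next step of this class computed alike: its barrier at M06-2X/def2-TZVP plus the class's median, give or take 0.9 kcal/mol, is what to expect at ωB97M-V/def2-TZVP: it held in eight of ten or more of these steps. This step's own sum, 30.3 kcal/mol, misses its barrier at ωB97M-V/def2-TZVP by 0.3 kcal/mol: within the allowance.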